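How close can a forecast made from the drawn structures alone come to the computed transition state of this step?

Let us begin with what the forecaster could see: the structures, the bonds that change, the level of theory and the medium. It could see no number of the calculation. So we start where it started, with the drawing: `COC(=O)C[C:6]#[N+:5][S-:4].CS/[CH:3]=[CH:8]/C>>COC(=O)C[C:6]1=[N:5][S:4][C@@H:8](C)[C@@H:3]1SC`. As drawn, from left to right, this step is a 1,3-dipolar cycloaddition of a nitrile sulfide to an alkene. Partner A is `COC(=O)C[C:6]#[N+:5][S-:4]`, which bears S4, N5 and C6, and partner B is `C/[CH:8]=[CH:3]/SC`, which bears C3 and C8.

Read the left side atom by atom. C6 carries a methylene with the ester group on it. N5 stands between C6 and S4, with a formal positive charge on N5 and a formal negative charge on S4. In the other molecule, C3 carries the methylthio group and C8 carries the methyl group. On the right side, C6-C3 and S4-C8 are new bonds. C6-N5 is drawn triple on the left and double on the right, and C3-C8 drops to a single bond. The product holds a five-membered ring.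

From there the forecaster began to reason. It reasoned that the methylene with its ester group would make C6 the more electrophilic end of the dipole. It reasoned that the sulfur on the alkene would raise the highest occupied orbital of that molecule. The forecaster thought that C8 would be the more nucleophilic end of the alkene. Joining C6 to C3 should then leave the orbital pairing imperfectly matched. That mismatch should make the barrier somewhat higher than the best possible pairing. The forecaster guessed a value for the barrier above the complex of the two partners. For the geometry, it expected C6-C3 to be the shorter of the two forming bonds because both of its atoms are second-row atoms. The forecaster reasoned that S4-C8 would stay well beyond its product length because sulfur is larger and softer. The forecaster judged that neither bond would be close to complete. It concluded that the transition state would be central.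

Now let us turn to the calculation, beginning with the geometry. Two lengths mark out the new carbon-carbon bond: C6-C3 measuring 1.52 Å at the product end of the path and C6-C3 measuring 2.22 Å at the transition state. The forecast of 2.25 Å for C6-C3 is 0.03 Å longer than the calculated value and counts as a hit. For the sulfur-carbon bond, the same pair of lengths is S4-C8 measuring 1.86 Å at the product end of the path and S4-C8 measuring 2.77 Å at the transition state. The forecast of 2.60 Å for S4-C8 is 0.17 Å shorter than the calculated value.

The saddle point has a single imaginary frequency of 394i cm-1. Of the stretching of the two forming bonds in the imaginary mode, C6-C3 makes up 81%, and of the stretching of the two forming bonds in the imaginary mode, S4-C8 makes up 19%.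

Bond orders give another view of the same structure, and here bond orders are Wiberg bond orders in the IAO basis and charges are IAO charges, at B3LYP-D3(BJ)/def2-SVP. The structure has C6-C3 with a bond order of 0.29 at the transition state and S4-C8 with a bond order of 0.25. The two bonds drawn as multiple on the left have C6-N5 with a bond order of 2.19 and C3-C8 with a bond order of 1.60.

How far has each new bond come on its way to the product? C6-C3 has covered 29% of the way to its product bond order, and S4-C8 has covered 26% of the way to its product bond order. The two forming bonds have made 28% of their change in bond order on average, with a synchronicity of 0.95 at the transition state. C6-C3 and S4-C8 are about equally far along at the transition state. As for the place of this saddle point on the path, the blind forecast that the transition state would be central does not hold: this is an early transition state. Along the path the bonds change in one stage.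

That leaves the energy. Energies are given in enthalpy at ωB97M-V/def2-TZVP//B3LYP-D3(BJ)/def2-SVP in the gas phase, unless something else is named, and a barrier is counted from the complex of the two partners. Over the whole step the calculation gives a reaction energy of -42.7 kcal/mol in enthalpy between the minima at the two ends of the path at ωB97M-V/def2-TZVP//B3LYP-D3(BJ)/def2-SVP in the gas phase. To reach the saddle point each partner has to change shape, and the electronic distortion energy of partner A at B3LYP-D3(BJ)/def2-SVP in the gas phase, 16.4 kcal/mol, is larger than that of partner B, 9.5 kcal/mol. The 16.4 kcal/mol of electronic energy to distort partner A, the 9.5 kcal/mol of electronic energy to distort partner B and the electronic interaction energy of -23.5 kcal/mol between them add up to the barrier of 2.4 kcal/mol in electronic energy above the separated molecules at B3LYP-D3(BJ)/def2-SVP in the gas phase. Back in the convention named above, the climb comes to a barrier of 17.6 kcal/mol in enthalpy above the complex of the two partners at ωB97M-V/def2-TZVP//B3LYP-D3(BJ)/def2-SVP in the gas phase. The blind forecast of 14.0 kcal/mol for the barrier in enthalpy above the complex of the two partners at ωB97M-V/def2-TZVP//B3LYP-D3(BJ)/def2-SVP in the gas phase lies 3.6 kcal/mol under the calculated value.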